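In `O=[C:8]1[CH2:2][C@@:7](C2CC2)(C(F)(F)F)[O:1]1>>O=[C:8]=[CH2:2].FC(F)(F)[C:7](C1CC1)=[O:1]`, two bonds have to break, C2-C7 and O1-C8, while C2-C8 and C7-O1 each rise to a double bond. As drawn, from left to right, this step is a [2+2] cycloreversion of a beta-lactone to a ketene and a carbonyl compound. The reactant `O=[C:8]1[CH2:2][C@@:7](C2CC2)(C(F)(F)F)[O:1]1` holds a ring of four atoms: O1, C8, C2 and C7. C8 carries the exocyclic oxygen, C2 is a methylene group, and C7 bears both a cyclopropyl group and a trifluoromethyl group. Cutting the ring at C2-C7 and O1-C8 leaves two molecules: C2 and C8 end up in `C=C=O`, and C7 and O1 end up in `[O:1]=[C:7](C1CC1)C(F)(F)F`, with both substituents still on C7.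

The saddle point and the minima on both sides were optimised at B3LYP-D3(BJ)/def2-SVP. Every other level here is a single point on those geometries. The series runs on to B3LYP-D3(BJ)/6-31G(d), a change of basis set, and then to M06-2X/def2-TZVP and ωB97X-D/def2-TZVP. What barrier does each level give, and how far apart do the numbers lie? What energy separates the two sides of the reaction at each level?

What follows is electronic energy at B3LYP-D3(BJ)/def2-SVP in the gas phase wherever nothing else is named, with each barrier counted from the reactant at its lowest located minimum. At the geometry's own level, the step faces a barrier of 52.4 kcal/mol in electronic energy above the reactant at its lowest located minimum at B3LYP-D3(BJ)/def2-SVP in the gas phase. The single point with the other basis set returns a barrier of 51.9 kcal/mol in electronic energy above the reactant at its lowest located minimum at B3LYP-D3(BJ)/6-31G(d)//B3LYP-D3(BJ)/def2-SVP in the gas phase. A change of both functional and basis set brings a barrier of 56.0 kcal/mol in electronic energy above the reactant at its lowest located minimum at M06-2X/def2-TZVP//B3LYP-D3(BJ)/def2-SVP in the gas phase. The last single point of the series gives a barrier of 57.9 kcal/mol in electronic energy above the reactant at its lowest located minimum at ωB97X-D/def2-TZVP//B3LYP-D3(BJ)/def2-SVP in the gas phase.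

The two sides of the reaction come next. At the geometry's own level, reactant and products are separated by a reaction energy of 31.3 kcal/mol in electronic energy between the separate, relaxed molecules of the two sides at B3LYP-D3(BJ)/def2-SVP in the gas phase. The other basis set yields a reaction energy of 32.0 kcal/mol in electronic energy between the separate, relaxed molecules of the two sides at B3LYP-D3(BJ)/6-31G(d)//B3LYP-D3(BJ)/def2-SVP in the gas phase. The third level of the series brings a reaction energy of 30.1 kcal/mol in electronic energy between the separate, relaxed molecules of the two sides at M06-2X/def2-TZVP//B3LYP-D3(BJ)/def2-SVP in the gas phase. The series closes with a reaction energy of 29.8 kcal/mol in electronic energy between the separate, relaxed molecules of the two sides at ωB97X-D/def2-TZVP//B3LYP-D3(BJ)/def2-SVP in the gas phase.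

What remains is the distance between each barrier and the one at the geometry's own level. For the change of basis set, going from B3LYP-D3(BJ)/def2-SVP to B3LYP-D3(BJ)/6-31G(d)//B3LYP-D3(BJ)/def2-SVP, in electronic energy in the gas phase, moves the barrier, counted from the reactant at its lowest located minimum, by 0.5 kcal/mol, which counts as about the same. With the change of functional as well, going from B3LYP-D3(BJ)/def2-SVP to M06-2X/def2-TZVP//B3LYP-D3(BJ)/def2-SVP, in electronic energy in the gas phase, raises the barrier, counted from the reactant at its lowest located minimum, by 3.6 kcal/mol. Last in the series, going from B3LYP-D3(BJ)/def2-SVP to ωB97X-D/def2-TZVP//B3LYP-D3(BJ)/def2-SVP, in electronic energy in the gas phase, raises the barrier, counted from the reactant at its lowest located minimum, by 5.5 kcal/mol.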